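`N=[C:8]=[CH2:1].[H]/N=[C:3]1/CC[C:7]1=O`

Bonds to make: C1-C7 and C8-C3; bond to break: C7-C3; the reaction as drawn: `N=[C:8]=[CH2:1].[H]/N=[C:3]1/CC[C:7]1=O>>[H]/N=[C:3]1/CC[C:7](=O)[CH2:1]/[C:8]1=N\[H]`. The class of this step gathers steps that start from two molecules, drawn from a public data set and recomputed at one level, in each of which, as here, two carbon-carbon bonds form, a carbon-carbon bond breaks and a carbon-carbon double bond becomes a single bond. Membership goes by the changing bonds and by which of them share an atom, not by what else the molecules bear; the largest member has 10 non-hydrogen atoms.

One molecule is a three-atom chain of cumulated double bonds: C1 is a methylene end with two hydrogens, double-bonded to C8, and C8 carries no hydrogen and is double-bonded to a nitrogen with one hydrogen. The other molecule is a four-membered carbocycle. In it, C3 bears an imine nitrogen with one hydrogen, C7 bears a carbonyl oxygen, C7-C3 joins these two carbons directly, and two methylene groups link them the other way round the ring. The methylene end C1 attaches to the carbonyl carbon: C1-C7 forms. The central chain carbon attaches to the imine carbon: C8-C3 forms. In the same step C7-C3 breaks and C1-C8 drops to a single bond. At the saddle point the reacting atoms C1, C8, C3 and C7 form a ring of four atoms. The product has a new six-membered ring, in which C1 is a methylene flanked by the ketone carbon C7 and the imine carbon C8, and the imine carbons C8 and C3 are directly bonded.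

Measured from the separated molecules, the two barriers share one level, B3LYP-D3(BJ)/def2-SVP in the gas phase, which also gave geometries and harmonic frequencies; in this class two molecules meet at the saddle point. A barrier with zero-point energy is the electronic barrier plus the change in the energy that vibrations retain at absolute zero. A correction of +0.2 kcal/mol leads from this step's barrier of 45.3 kcal/mol in electronic energy to 45.5 kcal/mol with zero-point energy. Over 186 counted steps of the class: a median correction of +0.9 kcal/mol, +0.1 kcal/mol to +1.5 kcal/mol for four in five; this step's correction lies inside that range. The rule to carry over: electronic barrier plus 0.9 kcal/mol gives the barrier with zero-point energy, within 0.8 kcal/mol for at least four in five counted steps. On this step the rule predicts 46.2 kcal/mol, the calculation finds 45.5 kcal/mol, 0.7 kcal/mol away, inside the margin.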